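`C[C:2](/[CH:8]=[N:5]/c1ccc(OC(F)(F)F)cc1)=[N+:7]=[N-:4]`

Bonds to make and break, by label: N5-N4 has to be made, and as drawn nothing has to be broken outright, in `C[C:2](/[CH:8]=[N:5]/c1ccc(OC(F)(F)F)cc1)=[N+:7]=[N-:4]>>C[c:2]1[cH:8][n:5](-c2ccc(OC(F)(F)F)cc2)[n:4][n:7]1`. The step drawn here, read from left to right, is a ring closure of an alpha-diazoimine to a 1,2,3-triazole.

The reactant is an open chain with no ring yet at the reacting end. C2 is the hub of it: this carbon carries a methyl group, the diazo unit through N7, and C8. N7 has the formal positive charge, and N4, the terminal nitrogen, has the formal negative charge. C8 bears one hydrogen and is double-bonded to N5, the imine nitrogen. N5 carries the aryl group, a phenyl ring with a trifluoromethoxy group para to N5. Note for later: the two ends of the chain are N4 and N5, with N7, C2 and C8 between them.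

N5-N4 is a new nitrogen-nitrogen bond, joining the terminal diazo nitrogen to the imine nitrogen. N5-C8 drops to a single bond. C8-C2 rises to a double bond, and C2-N7 drops to a single bond. The product, `C[c:2]1[cH:8][n:5](-c2ccc(OC(F)(F)F)cc2)[n:4][n:7]1`, is new in its five-membered ring, closed by N5-N4. N5 now bears C8, N4 and the aryl group, and N4 and N7 hold no formal charge.

In this class one molecule passes through the saddle point; level, geometries and harmonic frequencies: B3LYP-D3(BJ)/def2-SVP, gas phase; both barriers count from the minimum at the reactant end of the path. No vibration is ever at rest; what all of them keep at absolute zero is the zero-point energy, and its change enters the barrier. The electronic barrier of this step, 6.8 kcal/mol, becomes 6.5 kcal/mol with zero-point energy: the correction amounts to -0.3 kcal/mol. In the 38 steps counted for this class the median correction is -0.2 kcal/mol, four in five from -0.3 kcal/mol to -0.1 kcal/mol; this step's correction lies at the lower end of that range. To estimate a further step of this class, take 0.2 kcal/mol off its electronic barrier and expect to be within 0.1 kcal/mol, as for at least four in five counted steps. Tried on this step: 6.8 kcal/mol with 0.2 kcal/mol taken off comes to 6.6 kcal/mol; the calculation gives 6.5 kcal/mol: 0.1 kcal/mol off, inside the margin.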